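Start with the drawings. The azide is `FC(F)(F)c1cccc([N:9]=[N+:2]=[N-:5])c1`: a chain of three nitrogens, N9, N2 and N5, joined to a benzene ring through N9. That ring carries a trifluoromethyl group meta to the azide. N2 sits in the middle with the formal plus charge, and N5 at the far end carries no group at all. The alkene is propene, `C[CH:7]=[CH2:3]`: C7 bears the methyl group and C3 is a bare methylene end. Each partner therefore has one end with a group on it, N9 and C7, and one end without, N5 and C3. Those ends can pair up in two ways.

Both pairings make two new bonds, and both end in a ring of three nitrogens and two carbons. One pairing is drawn as `FC(F)(F)c1cccc([N:9]=[N+:2]=[N-:5])c1.C[CH:7]=[CH2:3]>>C[C@H:7]1[N:5]=[N:2][N:9](c2cccc(C(F)(F)F)c2)[CH2:3]1`. Here N9-C3 forms and N5-C7 forms, which puts the methyl-bearing carbon on the bare terminal nitrogen. This path goes by the name substituted carbon at terminal nitrogen, and its ring is `C[C@@H]1CN(c2cccc(C(F)(F)F)c2)N=N1`. The other pairing is `FC(F)(F)c1cccc([N:9]=[N+:2]=[N-:5])c1.C[CH:7]=[CH2:3]>>C[C@H:7]1[N:9](c2cccc(C(F)(F)F)c2)[N:2]=[N:5][CH2:3]1`. Here N9-C7 forms and N5-C3 forms, which puts the methyl-bearing carbon right beside the aryl-bearing nitrogen. This is the path of the substituted carbon at substituted nitrogen, and its ring is `C[C@@H:7]1[CH2:3][N:5]=[N:2][N:9]1c1cccc(C(F)(F)F)c1`. On either path C3-C7 drops to a single bond, and so does N9-N2.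

The forecaster reasoned that the trifluoromethyl group would pull electron density out of the azide and leave propene as the modestly electron-rich partner. It reasoned that the filled orbital of the alkene and the empty orbital of the azide should carry the main interaction. The forecaster expected the methyl group to push density toward C3, and it expected the largest lobe of the empty orbital to sit on N5. Matching those big lobes should join N5 to C3 and N9 to C7. The forecaster expected that the path with the substituted carbon at substituted nitrogen would have the lower barrier. The forecaster judged that the margin would be modest, since propene should be only weakly polarised and the contact between methyl and aryl should work against the matching.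

The level is ωB97M-V/def2-TZVP//B3LYP-D3(BJ)/def2-SVP in the gas phase, the energies are given in electronic energy and a barrier is counted from the separated molecules, unless something else is named. The blind forecast that the substituted carbon at substituted nitrogen path would have the lower barrier holds: the barrier in electronic energy above the separated molecules at ωB97M-V/def2-TZVP//B3LYP-D3(BJ)/def2-SVP in the gas phase on the substituted carbon at terminal nitrogen path, 19.7 kcal/mol, is higher than that on the substituted carbon at substituted nitrogen path, 18.5 kcal/mol. On the size of the gap, the blind forecast of 1.5 kcal/mol for the gap by which the substituted carbon at substituted nitrogen path would lie below the other, both barriers taken in electronic energy above the separated molecules at ωB97M-V/def2-TZVP//B3LYP-D3(BJ)/def2-SVP in the gas phase, came out 0.3 kcal/mol too large, which counts as a hit. The substituted carbon at substituted nitrogen path is favoured over the substituted carbon at terminal nitrogen path, of the paths computed: the barrier in electronic energy above the separated molecules at ωB97M-V/def2-TZVP//B3LYP-D3(BJ)/def2-SVP in the gas phase of the substituted carbon at substituted nitrogen path lies 1.2 kcal/mol below that of the substituted carbon at terminal nitrogen path.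

Now the saddle points themselves. At each one the reacting atoms form a ring of five atoms, and the two new bonds can be measured with a ruler. Take the path that puts C7 on N5: N5-C7 at the transition state of the substituted carbon at terminal nitrogen path, 2.13 Å, is shorter than N9-C3, 2.18 Å. On the other path, with C7 on N9, N5-C3 at the transition state of the substituted carbon at substituted nitrogen path, 2.10 Å, is shorter than N9-C7, 2.22 Å.

For the next two comparisons, the bond orders are of Wiberg's kind, in the IAO basis, at B3LYP-D3(BJ)/def2-SVP. How far have the new bonds come at each saddle point? The mean share of their change in bond order that the two forming bonds have made at the transition state of the substituted carbon at terminal nitrogen path, 34%, and that at the transition state of the substituted carbon at substituted nitrogen path, 34%, are about the same. Along the reaction as a whole, the transition state is early in both paths. And how evenly do the two new bonds form? The synchronicity at the transition state of the substituted carbon at substituted nitrogen path, 0.87, is smaller than that at the transition state of the substituted carbon at terminal nitrogen path, 0.93.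

Then the two rings at the end of the paths, which hold the same atoms in a different arrangement. The reaction energy in electronic energy between the separate, relaxed molecules of the two sides at ωB97M-V/def2-TZVP//B3LYP-D3(BJ)/def2-SVP in the gas phase on the substituted carbon at terminal nitrogen path, -32.4 kcal/mol, and that on the substituted carbon at substituted nitrogen path, -32.0 kcal/mol, are about the same. Last comes the same pair of barriers read a second way: the barrier in electronic energy above the separated molecules at B3LYP-D3(BJ)/def2-SVP in the gas phase on the substituted carbon at substituted nitrogen path, 12.1 kcal/mol, is lower than that on the substituted carbon at terminal nitrogen path, 13.4 kcal/mol.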